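As drawn, `[CH2:6]=[N+:9]([O-:5])CC(=O)OC` carries a terminal methylene carbon, C6, doubly bonded to the positively charged nitrogen N9, which also holds the negatively charged oxygen O5 and a methylene group that leads on to a methyl ester. The partner `[CH:2]#[C:4]OC` is an alkyne: C4 bears a methoxy group, C2 only a hydrogen. In the product `COC(=O)C[N:9]1[CH2:6][C:4](OC)=[CH:2][O:5]1` these atoms are joined into one ring. The bond C6-C4 forms, and the bond O5-C2 forms. C6-N9 drops to a single bond, and the triple bond C4-C2 is drawn as a double bond in the product, with the methoxy group still on C4. The labelled reaction is `COC(=O)C[N+:9](=[CH2:6])[O-:5].CO[C:4]#[CH:2]>>COC(=O)C[N:9]1[CH2:6][C:4](OC)=[CH:2][O:5]1`.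

At the saddle point the reacting atoms form a ring of five atoms. The saddle point and the minima on both sides of it were optimised at B3LYP-D3(BJ)/def2-SVP, and every other level enters as a single point on those structures. Two questions are open for this case. By how much does the barrier differ when the level is changed? And what does each level give for the energy of the reaction?

A convention is needed before any energy: barriers are counted from the separated molecules; unless something else is named they are given in electronic energy, in the gas phase, at B3LYP-D3(BJ)/def2-SVP.

The shifts are taken with the related level before the unrelated one. On the computed structures, going from B3LYP-D3(BJ)/def2-SVP to B3LYP-D3(BJ)/6-31G(d)//B3LYP-D3(BJ)/def2-SVP, in electronic energy in the gas phase, lowers the barrier, counted from the separated molecules, by 1.4 kcal/mol. For the remaining level, going from B3LYP-D3(BJ)/def2-SVP to M06-2X/def2-TZVP//B3LYP-D3(BJ)/def2-SVP, in electronic energy in the gas phase, raises the barrier, counted from the separated molecules, by 6.4 kcal/mol.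

As for the barriers themselves, the barrier in electronic energy above the separated molecules in the gas phase, always with the saddle point and the minima on both sides as optimised at B3LYP-D3(BJ)/def2-SVP, comes to 6.9 kcal/mol at B3LYP-D3(BJ)/def2-SVP, 5.5 kcal/mol at B3LYP-D3(BJ)/6-31G(d) and 13.2 kcal/mol at M06-2X/def2-TZVP.

The energy of the reaction is treated in the same order. The geometry's own level yields a reaction energy in electronic energy between the separate, relaxed molecules of the two sides at B3LYP-D3(BJ)/def2-SVP in the gas phase that comes to -57.0 kcal/mol. Next stands a reaction energy in electronic energy between the separate, relaxed molecules of the two sides at B3LYP-D3(BJ)/6-31G(d)//B3LYP-D3(BJ)/def2-SVP in the gas phase that comes to -60.3 kcal/mol. The series closes with a reaction energy in electronic energy between the separate, relaxed molecules of the two sides at M06-2X/def2-TZVP//B3LYP-D3(BJ)/def2-SVP in the gas phase that comes to -55.0 kcal/mol.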